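`[CH:1]#[N+:2][CH2-:5].C[C:4]#[C:8]c1cccc(Cl)c1`

Two bonds have to be made, C1-C4 and C5-C8, and none is drawn as broken in the reaction `[CH:1]#[N+:2][CH2-:5].C[C:4]#[C:8]c1cccc(Cl)c1>>C[C:4]1=[C:8](c2cccc(Cl)c2)[CH2:5][N:2]=[CH:1]1`. On the left, one partner is a three-atom chain: C1 carries a single hydrogen and is triply bonded to N2, N2 bears the formal positive charge, and C5 is a methylene end with the formal negative charge. The other partner is an alkyne whose two carbons are C4 and C8. C4 holds a methyl group, and C8 holds a phenyl ring with chlorine in the meta position.

The new links join the two ends of the chain to the two ends of the alkyne: C1 goes to C4, and C5 goes to C8. The product holds a five-membered ring. Walking round it, one meets C1, C4, C8, C5 and N2. C4 and C8 are triply bonded in the alkyne and doubly bonded in that ring, and C1 and N2 are likewise triply bonded on the left and doubly bonded on the right.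

The step drawn here, read from left to right, is a 1,3-dipolar cycloaddition of a nitrile ylide to an alkyne.

The drawing carries no energies, and the calculation supplies them. Read every energy as electronic energy at B3LYP-D3(BJ)/def2-SVP in the gas phase unless the sentence names something else, and every barrier as measured from the complex of the two partners. Bond orders are Wiberg bond orders in the IAO basis and charges are IAO charges.

The drawing says which atoms end up joined and leaves open what lies between the two partners and the ring. The path has a single stage. Where does the transition state lie? The transition state comes at 27% of the stretch of the path in which the bonds change. The bonds to look at there are C1-C4 and C5-C8, and at 27% of the stretch of the path in which the bonds change the electronic energy at B3LYP-D3(BJ)/def2-SVP in the gas phase is 12.5 kcal/mol above the complex of the two partners, with C1-C4 at 2.34 Å (bond order 0.25), C5-C8 at 2.53 Å (0.18).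

How far have the bond changes come at that point? Judged by how far the bond changes have come at the transition state, 20% on average (under 40% early, over 60% late), the transition state is early; the per cent of the stretch says where it lies on the way, which is another measure.

How high is the barrier on the way to the ring? The calculation gives a 12.5 kcal/mol barrier in electronic energy above the complex of the two partners at B3LYP-D3(BJ)/def2-SVP in the gas phase. Beside it stands a 13.9 kcal/mol barrier in electronic energy above the complex of the two partners at ωB97M-V/def2-TZVP//B3LYP-D3(BJ)/def2-SVP in the gas phase.

What do C1-C4 and C5-C8 look like towards the close of the stretch? At 98% of the stretch of the path in which the bonds change the electronic energy at B3LYP-D3(BJ)/def2-SVP in the gas phase is 65.2 kcal/mol below the complex of the two partners, with C1-C4 at 1.53 Å (bond order 1.05), C5-C8 at 1.66 Å (0.93). From the point at 98% of that stretch the energy has 19.6 kcal/mol yet to fall to the minimum at the product end of the path. The step as drawn has a -84.8 kcal/mol reaction energy in electronic energy between the minima at the two ends of the path at B3LYP-D3(BJ)/def2-SVP in the gas phase.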